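`CC(=O)[N-:1][N+:2](C)=[CH2:6].N#CC[C:5]#[CH:4]>>CC(=O)[N:1]1[N:2](C)[CH2:6][C:5](CC#N)=[CH:4]1`

`CC(=O)[N-:1][N+:2](C)=[CH2:6].Clc1cccc([C:5]#[CH:4])c1>>CC(=O)[N:1]1[N:2](C)[CH2:6][C:5](c2cccc(Cl)c2)=[CH:4]1`

The pair shown is made of two reactions of a single class: each time, from left to right as drawn, a 1,3-dipolar cycloaddition of an azomethine imine to an alkyne.

What stays the same: the cyanomethyl member and the 3-chlorophenyl member share one left-hand partner, the azomethine imine, with an acetyl group on the negatively charged N1, a methyl group on the positively charged N2, and a methylene end, C6, double-bonded to N2. The other molecule on the left-hand side of each member is a terminal alkyne, with C4 as the carbon that bears hydrogen and C5 as the inner one. On the right-hand side of each stands a single neutral molecule with a five-membered ring made of N1, N2, C6, C5 and C4. New on the right, for both: C6-C5 and N1-C4, two bonds that join the partners at their ends. No bond breaks. C6-N2 drops to a single bond, C5-C4, triple on the left, is double on the right, and the formal charges on N1 and N2 are gone.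

Now the one change. The cyanomethyl member carries a cyanomethyl group on C5, the 3-chlorophenyl member a 3-chlorophenyl group on that same atom. The varied group thus sits directly on an atom whose bonds change, on both sides: on an alkyne carbon on the left, on a ring carbon of the double bond on the right. In the cyanomethyl group a methylene links C5 to the cyano group; in the 3-chlorophenyl group a carbon of the phenyl ring is the link, and the chlorine stands meta to it.

The structures of reactants and products were optimised once, in the gas phase, and both media use them; lower means more negative or less positive, and a lower member is named only where the two differ by more than 1.0 kcal/mol; neither the kind of energy nor the level changes: each number is an electronic reaction energy at B3LYP-D3(BJ)/def2-SVP; both reaction energies are defined alike: the difference between the separate, relaxed molecules of the two sides, with the left-hand side subtracted.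

For the reaction energy in the gas phase the calculation returns -67.9 kcal/mol for the cyanomethyl member and -66.5 kcal/mol for the 3-chlorophenyl member; the two differ by 1.4 kcal/mol, with the cyanomethyl member the lower.

In a conductor-like polarizable continuum model of acetonitrile the cyanomethyl member shows a reaction energy of -63.5 kcal/mol, the 3-chlorophenyl member one of -62.9 kcal/mol; the two differ by 0.6 kcal/mol: too close to call.

Run the 3-chlorophenyl member's reaction forwards and the cyanomethyl member's backwards, on paper: the energy of that exchange is the 3-chlorophenyl member's reaction energy less the cyanomethyl member's.

The step from the gas phase to the conductor-like model of acetonitrile changes the reaction energy of the cyanomethyl member by +4.4 kcal/mol and that of the 3-chlorophenyl member by +3.6 kcal/mol: the difference goes from +1.4 kcal/mol to +0.6 kcal/mol, a change of 0.8 kcal/mol.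

Within the class (263 counted pairs from 257 reactions), the median sizes are 5.7 kcal/mol for the shift of a reaction energy and 0.6 kcal/mol for the change of a difference; in eight pairs out of ten the change stays at 1.3 kcal/mol or less; ranking is possible in the gas phase for 197 pairs: in the conductor-like model of acetonitrile the ranking comes out the same in 179, opposite in none, too close to call in 18; this pair was itself counted for the class.

Looking ahead to the next pair of this class, estimate the difference in the conductor-like model of acetonitrile by the one in the gas phase; eight times out of ten the two lie within 1.3 kcal/mol; the ranking is kept in 179 of 197 ranked pairs; for a single reaction energy the median shift is 5.7 kcal/mol: at least twice a difference's 0.6 kcal/mol; the counts compare one setting with the other and give no verdict on the continuum model.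

In this pair the difference changes by 0.8 kcal/mol, within the rule's 1.3 kcal/mol; the cyanomethyl member lies lower in the gas phase, while in the conductor-like model of acetonitrile no lower member can be named.

How often such an estimate holds was counted on some computed cases of the class; for further cases it may hold less often.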